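`C[C:7]([CH3:4])=[CH:9]/[CH:6]=[N:2]/C1CC1>>C[C:7](=[CH2:4])/[CH:9]=[CH:6]\[NH:2]C1CC1`

`C[C:7]([CH3:4])=[CH:9]/[CH:6]=[N:2]/c1ccc(C#N)cc1>>C[C:7](=[CH2:4])/[CH:9]=[CH:6]\[NH:2]c1ccc(C#N)cc1`

One class holds both reactions shown: taken from left to right as drawn, either one is a [1,5] sigmatropic shift of hydrogen from a methyl group, cis to the imine carbon and facing the lone pair of nitrogen, to the nitrogen of a 1-azadiene, giving a dienamine.

One swap separates the two: the group on N2 is a cyclopropyl ring in the cyclopropyl member and a 4-cyanophenyl ring in the 4-cyanophenyl member. Note the left-hand side, same for both: an azadiene, with N2 double-bonded to C6, C6 joined to C9, and C9 double-bonded to C7. C7 carries a methyl group made up of C4 and its hydrogens, H4 among them. Right-hand side, also the same for both: a dienamine, with the former H4 now on N2 and C4 a methylene end on C7. Bond changes, told once for both members: H4-N2 is the new bond, and H4-C4 is lost. C4-C7 rises to a double bond, and so does C9-C6. C7-C9 drops to a single bond, and so does C6-N2. Location of the varied group: on both sides it sits directly on N2, an atom whose bonds change. In the 4-cyanophenyl member, the cyano group is further off, across the ring from the carbon bonded to N2.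

For both members the reaction energy is taken between the reactant and the product, each at its lowest located minimum, right-hand side less left-hand side; lower means further towards the negative; at 1.0 kcal/mol or less apart, two reaction energies are too close to call; neither kind of energy has structures of its own: structures and harmonic frequencies are those of B3LYP-D3(BJ)/def2-SVP; the reaction energies compared come from the single level B3LYP-D3(BJ)/def2-SVP, for the gas phase; each free energy is that of ideal gases at 1 atm and 298.15 K.

Taken in electronic energy, the reaction energy is 6.0 kcal/mol in the cyclopropyl member's case and 1.0 kcal/mol in the 4-cyanophenyl member's: the 4-cyanophenyl member is lower in reaction energy by 5.0 kcal/mol.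

In free energy the reaction energy of the cyclopropyl member is 6.9 kcal/mol and that of the 4-cyanophenyl member 2.1 kcal/mol: a difference of 4.8 kcal/mol, and the 4-cyanophenyl member lies lower.

The 4-cyanophenyl member's reaction energy less the cyclopropyl member's equals the energy of an exchange on paper, in which the 4-cyanophenyl member's reaction runs forwards and the cyclopropyl member's backwards.

On going from electronic energy to free energy the reaction energy of the cyclopropyl member shifts by +0.9 kcal/mol, the one of the 4-cyanophenyl member by +1.1 kcal/mol; with its sign, the difference is -5.0 kcal/mol before and -4.8 kcal/mol after the change, 0.2 kcal/mol apart.

For this class the count runs over 146 pairs, which draw on 120 reactions: 0.5 kcal/mol is the median size of a difference's change, 1.1 kcal/mol that of a reaction energy's shift; in eight pairs out of ten the change is 0.9 kcal/mol or less; a lower member can be named in electronic energy in 95 pairs: in free energy the same member is lower in 80, the other in none, and the call is too close in 15; this pair was itself counted for the class.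

Looking ahead to the next pair of this class, the difference in free energy can be put equal to the one in electronic energy, a rule that is off by 0.9 kcal/mol or less eight times out of ten; the lower member stays the lower in 80 of 95 pairs that can be ranked; for a single reaction energy the median shift is 1.1 kcal/mol: at least twice a difference's 0.5 kcal/mol; the 0.9 kcal/mol reflects how the differences scatter, not how accurate the harmonic treatment is.

This pair: a change of 0.2 kcal/mol in the difference, within the 0.9 kcal/mol that covers eight pairs in ten; the ranking is the same both times: the 4-cyanophenyl member lies lower in electronic energy and in free energy.

How often such an estimate holds was counted on some computed cases of the class; for further cases it may hold less often.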